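What happens in this step, and how far does its barrier move between two kinds of calculation on the same structures?

Let us begin with the groups as they are drawn in the step, `C[S:2]C.C1CC1[C:8](=[O:6])[O:3][OH:5]>>C[S:2](C)=[O:5].C1CC1[C:8]([OH:6])=[O:3]`. As drawn, from left to right, this step is an oxidation of a sulfide or thiophene at sulfur by a peracid.

Take the sulfur partner, `C[S:2]C`, which is dimethyl sulfide. Its S2 carries two methyl groups and no other substituent, and it has no bond to oxygen on the left. Now take the peracid, `[O:6]=[C:8]([O:3][OH:5])C1CC1`. A three-membered carbon ring hangs on C8. Beside that ring, C8 carries O6 through a double bond and O3 through a single bond. O3 is joined to O5, and O5 bears H5, so the chain runs from the carbonyl carbon through two linked oxygens to a hydrogen.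

Six atoms carry the changes: S2, O5, O3, C8, O6 and H5. The methyl groups and the three-membered ring keep all their bonds as drawn.

Two bonds form and two break. S2-O5 forms, which joins the two molecules through the oxygen that bore H5. O5-O3 breaks, and with it the link between the two oxygens of the peracid is lost. O5-H5 breaks and H5-O6 forms, which places the hydrogen on the other oxygen of the acid group. O3-C8 rises to a double bond, and C8-O6 drops to a single bond.

On the right, then, S2 bears O5 beside its two methyl groups, while the ring now carries a carboxylic acid whose carbonyl oxygen is O3 and whose hydroxyl oxygen is O6.

On geometries from B3LYP-D3(BJ)/def2-SVP throughout: electronic energies in the gas phase, with barriers from the separated molecules. 7.9 kcal/mol at B3LYP/def2-SVP, 4.6 kcal/mol at B3LYP-D3(BJ)/def2-SVP: this step's barrier moves by -3.3 kcal/mol between the two. Among the 68 steps of its class computed alike the median move is -3.8 kcal/mol; between -5.6 kcal/mol and -3.2 kcal/mol lie eight of ten: this step lies inside that span. Add the class's median to a barrier at B3LYP/def2-SVP: in eight of ten or more of these steps the sum lay within 1.8 kcal/mol of the barrier at B3LYP-D3(BJ)/def2-SVP; on a next step of the class allow for as much. For this step the sum is 4.1 kcal/mol and the barrier at B3LYP-D3(BJ)/def2-SVP 4.6 kcal/mol: 0.5 kcal/mol apart, within the allowance; with nothing added the two barriers lie 3.3 kcal/mol apart; this step is itself among the 68 steps counted.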